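Which bonds change in this step, and what does it cost: `C[C@@H]([C@@H]([CH:5]=[O:1])C)CC.[OH:9][C:6]([C@H]1[N:3]([C:2]2CCCC[CH:10]=2)CCC1)=O>>[C@@H:5]([OH:1])([C@H]([C@@H](CC)C)C)[C@H:10]1CCCC/[C:2]1=[N+:3]1\CCC[C@H]1[C:6]([O-:9])=O`?

Start with the two structures, `C[C@H](CC)[C@@H]([CH:5]=[O:1])C` and `O=[C:6]([OH:9])[C@H]1[N:3]([C:2]2CCCC[CH:10]=2)CCC1`. In the substrate, C5 is the aldehyde carbon: it carries O1 by a double bond, one hydrogen and a branched alkyl chain. In the cyclohexanone proline enamine, C10 is a ring carbon with one hydrogen, doubly bonded to C2, and C2 carries N3. The ring carbon next to N3 bears the carboxylic acid, whose carbon is C6 and whose O9 holds H9. As drawn, the step is an addition of a proline enamine to an aldehyde.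

Two bonds have to form, C5-C10 and O1-H9, and H9-O9 breaks. C2-C10 becomes single, N3-C2 turns into a double bond, and C5-O1 becomes a single bond. In the product, N3 carries a positive charge and O9 a negative one.

What would one predict from the drawings alone? The forecaster reasoned that an unprotonated alkoxide beside an iminium ion would be very costly, so the proton transfer should be strongly coupled to carbon-carbon bond formation. It expected H9 to be roughly shared but somewhat nearer O9. The forecaster thought the enamine a strong nucleophile and the aldehyde activated, and it expected substantial charge transfer in the forming bond. The forecaster argued that charge separation and lost enamine conjugation would be the main costs, and it expected cyclic proton delivery and the iminium-carboxylate attraction to offset much of them.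

Now the calculated structures. The reactant has H9-O9 of length 0.98 Å at the path's reactant end. Turning to the carbon framework, the saddle point has a C5-C10 length of 2.00 Å at the saddle. The guess of 2.00 Å for C5-C10 turned out right to the printed digit. Between the two oxygens, O1-H9 in the transition structure, 1.41 Å, is longer than H9-O9, 1.06 Å. The blind guess of 1.15 Å for H9-O9 in the transition structure turned out 0.09 Å too long. The product shows C5-C10 of length 1.56 Å at the path's end and O1-H9 measuring 0.99 Å at the end of the path.

Lengths are one measure, and bond orders are another. Bond orders are Wiberg's, taken from GFN2-xTB. The saddle point has C5-C10 with a bond order of 0.41 in the transition structure. Around the proton it shows H9-O9 with a bond order of 0.62 and O1-H9 with a bond order of 0.21. In the enamine part we find C2-C10 with a bond order of 1.35 and N3-C2 with a bond order of 1.36. The aldehyde contributes C5-O1 with a bond order of 1.43, and the acid group O9-C6 with a bond order of 1.25.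

How high is the saddle point? Gas-phase electronic energy is meant, measured from the complex of the two partners, save where noted. Geometries and energies are those of OrbMol v2 (a neural network potential). The step has a 15.3 kcal/mol barrier. The blind forecast of 13.0 kcal/mol for the barrier ended up 2.3 kcal/mol too low. On the product side, the calculation places the step at a -4.5 kcal/mol reaction energy, between the path's two minima. The barrier comes from a single starting conformer. The potential mimics ωB97M-V in def2-TZVPD. To agree with DFT on steps of this kind, the energy of the saddle point was lowered by three tenths of a kcal/mol.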